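How far have the new bonds come when this step reaches its saddle point?

The step as drawn is `FC(F)(F)[C:2]#[N+:1][S-:3].C[C:6](C)=[N:5]CC#N>>C[C:6]1(C)[C:2](C(F)(F)F)=[N:1][S:3][N:5]1CC#N`. As drawn, from left to right, this step is a 1,3-dipolar cycloaddition of a nitrile sulfide to an imine. This way round is computed here as a rival to the other one; whether partners of these two kinds take it in an experiment is not said here. Partner A is `FC(F)(F)[C:2]#[N+:1][S-:3]`, which bears N1, C2 and S3, and partner B is `C[C:6](C)=[N:5]CC#N`, which bears N5 and C6.

Which bonds have to change? C2 carries the trifluoromethyl group and is joined to N1, which is joined to S3. C6 carries two methyl groups and is double-bonded to N5, and N5 carries a methylene end with the cyano group. The new bonds are C2-C6 and S3-N5. C6-N5 drops to a single bond, and C2-N1 goes from triple to double as drawn. The product is a five-membered ring.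

Does the path pass through an intermediate, and where does its saddle point lie? The path runs in one stage, and the saddle point is early.

How long are the two new bonds at the transition state? The optimised structure has lengths of 2.16 Å for C2-C6 and 2.54 Å for S3-N5 at the transition state. For comparison, the finished ring has C2-C6 measuring 1.55 Å at the product end of the path and S3-N5 measuring 1.76 Å.

How far has each bond come in electronic terms? Charges are IAO charges and bond orders are Wiberg bond orders in the IAO basis, at B3LYP-D3(BJ)/def2-SVP. In the calculation, C2-C6 has made 35% of its change in bond order at the transition state, and S3-N5 has made 29% of its change in bond order. The two forming bonds have made 32% of their change in bond order on average.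

What has become of the two multiple bonds by then? The same structure has a bond order of 2.05 for C2-N1 and a bond order of 1.54 for C6-N5.

Which way does charge move between the two molecules? Partner A has given up 0.04 e of charge at the transition state, and partner B has taken up 0.04 e of charge at the transition state.

How high is the climb to this point? What follows is free energy (harmonic, 1 M) at PBE0-D3(BJ)/def2-TZVP on geometries from B3LYP-D3(BJ)/def2-SVP in the gas phase wherever nothing else is named, with each barrier counted from the separated molecules. The calculation gives a barrier in free energy (harmonic, 1 M) above the separated molecules at PBE0-D3(BJ)/def2-TZVP//B3LYP-D3(BJ)/def2-SVP in the gas phase that comes to 24.5 kcal/mol.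

What does it cost to bend each partner into shape? In the computed structures, the electronic distortion energy of partner A at B3LYP-D3(BJ)/def2-SVP in the gas phase, 19.3 kcal/mol, is larger than that of partner B, 9.3 kcal/mol. The 19.3 kcal/mol of electronic energy to distort partner A, the 9.3 kcal/mol of electronic energy to distort partner B and the electronic interaction energy of -22.4 kcal/mol between them add up to the barrier of 6.2 kcal/mol in electronic energy above the separated molecules at B3LYP-D3(BJ)/def2-SVP in the gas phase.

Where does the step end? In the calculation it closes with a reaction energy of -23.6 kcal/mol in free energy (harmonic, 1 M) between the separate, relaxed molecules of the two sides at PBE0-D3(BJ)/def2-TZVP//B3LYP-D3(BJ)/def2-SVP in the gas phase.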